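We stand at the reactant end of the path, with the two partners on the board and every bond as drawn: `CCC[S@@:1](=O)CC.C[C:9](=[O:5])[O:7][OH:3]>>CCC[S@@:1](=O)(CC)=[O:3].C[C:9]([OH:5])=[O:7]`. The step drawn here, read from left to right, is an oxidation of a sulfoxide to a sulfone by a peracid.

Let us read the left side slowly. S1 carries one oxygen, an ethyl group and a propyl group, and it keeps all three across the arrow. In the peracid, C9 bears a methyl group, a double bond to O5 and a single bond to O7. O7 is joined to O3, and O3 holds H3. On the right side, O3 is bonded to S1 as the second oxygen of the sulfone, and the former H3 is bonded to O5 of the acid.

The changes can be read from the drawing: S1-O3 forms, O3-O7 breaks, O3-H3 breaks and H3-O5 forms. That makes two bonds that form and two that break, all in the same step. On the acid side, O7-C9 rises to a double bond and C9-O5 drops to a single bond. O3 thus moves from O7 to S1, and H3 moves from O3 to O5. We take the open matters as the path brings them up.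

Two conventions come in here. Unless something else is named, an energy here is an electronic energy at B3LYP-D3(BJ)/def2-SVP in the gas phase, and a barrier is counted from the complex of the two partners. Charges are IAO charges and bond orders are Wiberg bond orders in the IAO basis.

Now we follow the atoms around O3, with H3 in view as well, and in the calculation at 25% of the stretch of the path in which the bonds change the electronic energy at B3LYP-D3(BJ)/def2-SVP in the gas phase is 10.8 kcal/mol above the complex of the two partners, with S1-O3 at 2.24 Å (bond order 0.22), H3-O5 at 1.69 Å (0.12), O3-H3 at 1.00 Å (0.73), O3-O7 at 1.67 Å (0.66).

Where does the transition state lie? The transition state lies at 38% of the stretch of the path in which the bonds change. The climb to that saddle point comes out as a barrier in electronic energy above the complex of the two partners at B3LYP-D3(BJ)/def2-SVP in the gas phase that comes to 11.7 kcal/mol. Beside it stands a barrier in electronic energy above the complex of the two partners at ωB97M-V/def2-TZVP//B3LYP-D3(BJ)/def2-SVP in the gas phase that comes to 21.0 kcal/mol.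

How far have the four forming and breaking bonds moved at that saddle point? The four forming and breaking bonds have made 23% of their change in bond order at the transition state, on average: by that measure (under 40% early, over 60% late) it is early; where it lies on the way, in per cent of the stretch, is another measure. And how do the bonds at O3 compare there? O3-O7 is further along than S1-O3 at the transition state, and at the transition state, O3-H3 is less advanced than O3-O7.

Do the bonds change together or one after the other? Along the path S1-O3 lags behind O3-O7, and along the path O3-O7 changes before H3-O5. And the two bonds at H3, how do they go? Along the path H3-O5 and O3-H3 change together. Where on the path does each of the two bonds at S1 and O7 reach the midpoint of its change? O3-O7 reaches half of its change at 41% of the stretch of the path in which the bonds change, and S1-O3 reaches half of its change at 62% of that stretch. Along the path the bonds change in one stage.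

Turning to O3 once more, we see that at 51% of the stretch of the path in which the bonds change the electronic energy at B3LYP-D3(BJ)/def2-SVP in the gas phase is 10.7 kcal/mol above the complex of the two partners, with S1-O3 at 2.02 Å (bond order 0.44), H3-O5 at 1.63 Å (0.16), O3-H3 at 1.02 Å (0.70), O3-O7 at 1.91 Å (0.39). At 51% of that stretch the path is not yet at its end: the energy there lies 77.2 kcal/mol above the minimum at the product end of the path. The calculation gives a reaction energy of -66.5 kcal/mol in electronic energy between the minima at the two ends of the path at B3LYP-D3(BJ)/def2-SVP in the gas phase. Oxidised sulfur needs a larger basis than def2-SVP. For steps of this kind the more reliable ωB97M-V/def2-TZVP puts the reaction energy about 14 kcal/mol lower than B3LYP-D3(BJ)/def2-SVP does, which would make it about -80 kcal/mol for this step.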